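Two bonds have to be made in `Cc1cccc([C:6]#[N+:2][S-:8])c1.CS[C:7]#[CH:4]>>CS[c:7]1[s:8][n:2][c:6](-c2cccc(C)c2)[cH:4]1`: C6-C4 and S8-C7. No bond drawn on the left is broken outright. In `Cc1cccc([C:6]#[N+:2][S-:8])c1`, C6 carries a methyl-substituted benzene ring and is joined by a triple bond to N2, which bears a formal positive charge; N2 is bonded to S8, which bears a formal negative charge. In `[CH:4]#[C:7]SC`, C7 carries the methylthio group and is joined by a triple bond to C4, which carries a hydrogen. The product `CS[c:7]1[cH:4][c:6](-c2cccc(C)c2)[n:2][s:8]1` holds a five-membered ring. Read around that ring, the atoms run S8, N2, C6, C4, C7. C6-N2 and C4-C7, both drawn triple on the left, are ring bonds on the right. The arrangement as drawn places the hydrogen-bearing C4 next to the aryl-bearing C6, and C7 next to S8, so the methylthio group ends up beside the ring sulfur. The methyl group on the aryl ring is untouched by the bonds that change.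

The step drawn here, read from left to right, is a 1,3-dipolar cycloaddition of a nitrile sulfide to an alkyne.

How many stages does the path have? The path has a single stage.

What follows is electronic energy at B3LYP-D3(BJ)/def2-SVP in the gas phase wherever nothing else is named, with each barrier counted from the complex of the two partners. As for the bonds, charges are IAO charges and bond orders are Wiberg bond orders in the IAO basis.

Two pairs of atoms carry the account along the path, C6 with C4 and S8 with C7, and their distances and bond orders are what to read at each point. 3% into the stretch of the path in which the bonds change, the electronic energy at B3LYP-D3(BJ)/def2-SVP in the gas phase stands at 8.5 kcal/mol above the complex of the two partners; C6-C4 is 2.54 Å long (bond order 0.07), S8-C7 is 2.99 Å long (0.07).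

At which point of the stretch does the transition state stand, and how does it rate by the progress of its bonds? The transition state lies at 22% of the stretch of the path in which the bonds change, and judged by how far the bond changes have come, the transition state is early.

How high is that saddle point? The calculation finds a barrier of 11.6 kcal/mol in electronic energy above the complex of the two partners at B3LYP-D3(BJ)/def2-SVP in the gas phase. Beside it stands a barrier of 14.1 kcal/mol in electronic energy above the complex of the two partners at ωB97M-V/def2-TZVP//B3LYP-D3(BJ)/def2-SVP in the gas phase.

Do the two new bonds reach their midpoints together, or one after the other? C6-C4 is half changed at 40% of the stretch of the path in which the bonds change, and S8-C7 is half changed at 50% of that stretch.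

The same two pairs of atoms, C6 with C4 and S8 with C7, are read once more beyond the saddle point. 76% into the stretch of the path in which the bonds change, the electronic energy at B3LYP-D3(BJ)/def2-SVP in the gas phase stands at 36.3 kcal/mol below the complex of the two partners; C6-C4 is 1.52 Å long (bond order 1.08), S8-C7 is 2.24 Å long (0.85).

At 76% of that stretch the path is not yet at its end: the energy there lies 37.7 kcal/mol above the minimum at the product end of the path. The calculation gives a reaction energy in electronic energy between the minima at the two ends of the path at B3LYP-D3(BJ)/def2-SVP in the gas phase that comes to -74.0 kcal/mol.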